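Look with me at what sits on the reacting atoms, as the structures draw them: `[CH2:5]=[O+:1][O-:8].C[C:4]1=[CH:9]CCCC1=O>>C[C@@:4]12C(=O)CCC[C@@H:9]1[CH2:5][O:1][O:8]2`. What do you see on the partner without a ring, `[CH2:5]=[O+:1][O-:8]`? Its carbon, C5, carries two hydrogens and is double-bonded to O1. O1 bears a formal plus charge and is joined to O8, which bears a formal minus charge and has no further neighbour.

And on the ring partner, `C[C:4]1=[CH:9]CCCC1=O`? This is a six-membered ring that holds a ketone and one carbon-carbon double bond. The two alkene carbons differ. C4 carries a methyl group and stands directly beside the ketone carbon. C9 carries one hydrogen, and its other neighbour is a ring methylene.

What has to happen on the way to the product, `C[C@:4]12[O:8][O:1][CH2:5][C@H:9]1CCCC2=O`? Read the labels across. C5 ends up bonded to C9, and O8 ends up bonded to C4. So the methylene end goes to the ring carbon with the hydrogen, and the terminal oxygen goes to the ring carbon with the methyl group. O1 and O8 stay joined to each other, and the product has no formal charges.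

How many rings do you count in the product? Two: the original six-membered ring stays, and a new five-membered ring with two adjacent oxygens is fused onto it. The two rings share the bond between C4 and C9. C4 keeps its methyl group and its bond to the ketone carbon, and C9 keeps its hydrogen. The ketone itself stays untouched. All of this happens in a single step, and the saddle point we take up is the exo one. How high is it, and what happens to that height from one setting to another?

No structure was relaxed in a solvent: each number there rests on single points at the gas-phase geometries and is set against the gas phase; energies are electronic, at B3LYP-D3(BJ)/def2-SVP, the barrier counted from the complex of the two partners; 0.5 kcal/mol or less counts as about the same. For this step the calculation gives a barrier of 2.3 kcal/mol in the gas phase. For acetonitrile, the conductor-like model raises the barrier by 1.1 kcal/mol; SMD raises it by 0.6 kcal/mol. For toluene, the conductor-like model raises the barrier by 0.5 kcal/mol; SMD raises it by 0.1 kcal/mol: both count as about the same as in the gas phase. Acetonitrile leaves the barrier 0.6 kcal/mol above where toluene leaves it, both in the conductor-like model. Charges are IAO charges. As drawn, the labelled atoms are C5, O1 and O8 of the partner without a ring and C4 and C9 of the ring alkene: C5-C9 and O8-C4 form, C5-O1 drops to a single bond, and C9-C4 drops to a single bond. The labelled atoms bear about as much charge, whatever its sign, at the transition state as at the reactant end of the path. In every 100 steps computed alike whose labelled atoms bear about as much charge, signs aside, at the transition state, acetonitrile in the conductor-like model lowers the barrier in 51, raises it in 16 and leaves it about the same in 33: this step belongs to the 16 with the higher barrier; in SMD acetonitrile raises this step's barrier.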